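Start with what is drawn. In `CC[c:8]1o[cH:6][cH:4][cH:3]1` the ethyl group sits on C8, one of the two ring carbons bonded to the ring oxygen. The other such carbon, C6, carries only a hydrogen. C3 stands next to C8 and C4 next to C6, each with one hydrogen. In `FC(F)[CH:1]=[O:5]` the aldehyde carbon C1 carries a hydrogen and the difluoromethyl group, and O5 is the carbonyl oxygen.

The aldehyde adds across C6 and C8 of the five-membered ring, and it can do so two ways round. On the meta paths C6-C1 and C8-O5 form, as in `CC[c:8]1o[cH:6][cH:4][cH:3]1.FC(F)[CH:1]=[O:5]>>CC[C@@:8]12O[C@@H:6]([CH:4]=[CH:3]1)[C@H:1](C(F)F)[O:5]2`. On the ortho paths C8-C1 and C6-O5 form. Either way C4-C3 rises to a double bond, and C1-O5 drops to a single bond. Each way round comes as an exo and an endo path, which makes four paths, and at each transition state the reacting atoms form a ring of six atoms. The exo meta path ends at `CC[C@]12C=C[C@H](O1)[C@H](C(F)F)O2` and the endo meta path at `CC[C@@]12C=C[C@@H](O1)[C@H](C(F)F)O2`. The exo ortho path ends at `CC[C@]12C=C[C@H](O[C@H]1C(F)F)O2` and the endo ortho path at `CC[C@]12C=C[C@H](O[C@@H]1C(F)F)O2`.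

From the structures the forecaster reasoned that the carbon-carbon bond would form ahead of the carbon-oxygen bond. It reasoned that positive charge would gather on the furan carbon still waiting for the oxygen. On the meta paths that carbon would be C8, where the ring oxygen and the ethyl group should both hold the charge. On the ortho paths C1 would have to attack the less nucleophilic C8, and the charge would fall on the bare C6. The forecaster expected that both ortho paths would lie above both meta paths. The forecaster argued that the difluoromethyl group would have nothing to offer in the endo arrangement, and that exo should lie below endo in each pair. The forecaster judged that the endo ortho path would come highest of all because the difluoromethyl group would sit near the ethyl group on C8.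

The setting, unless another is named: electronic energy, ωB97M-V/def2-TZVP//B3LYP-D3(BJ)/def2-SVP, the gas phase, with a barrier measured from the separated molecules. The blind forecast that the barriers would rise in the order the exo meta path, the endo meta path, the exo ortho path and the endo ortho path does not hold: in rising order of the barrier in electronic energy above the separated molecules at ωB97M-V/def2-TZVP//B3LYP-D3(BJ)/def2-SVP in the gas phase: the endo meta path, 13.8 kcal/mol, and the exo meta path, 14.3 kcal/mol, about the same; the endo ortho path, 16.4 kcal/mol; the exo ortho path, 18.6 kcal/mol.

Now to the structures behind those barriers, and the bond orders are of Wiberg's kind, in the IAO basis and the charges are IAO charges, at B3LYP-D3(BJ)/def2-SVP. The optimised structure for the exo meta route has lengths of 1.86 Å for C6-C1 and 2.08 Å for C8-O5 at the transition state of the exo meta path. At the transition state of the exo meta path, C6-C1 is further along than C8-O5.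

Turning to the other way round, the endo ortho structure has lengths of 1.87 Å for C8-C1 and 2.01 Å for C6-O5 at the transition state of the endo ortho path. At the transition state of the endo ortho path, C6-O5 is less advanced than C8-C1.

Back with the meta bonds, the endo structure shows lengths of 1.84 Å for C6-C1 and 2.06 Å for C8-O5 at the transition state of the endo meta path. C6-C1 is further along than C8-O5 at the transition state of the endo meta path.

The exo ortho structure has lengths of 1.92 Å for C8-C1 and 2.00 Å for C6-O5 at the transition state of the exo ortho path. Over the whole set, the transition state is central in all four paths.

Now the barriers, pair by pair, with the two meta paths at the start. The barrier in electronic energy above the separated molecules at ωB97M-V/def2-TZVP//B3LYP-D3(BJ)/def2-SVP in the gas phase of the endo meta path and that of the exo meta path lie 0.5 kcal/mol apart, which counts as about the same. The endo meta path and the exo meta path lie too close to name a winner.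

Turning to the endo ortho path, the barrier in electronic energy above the separated molecules at ωB97M-V/def2-TZVP//B3LYP-D3(BJ)/def2-SVP in the gas phase of the endo meta path lies 2.6 kcal/mol below that of the endo ortho path. For the exo ortho path, the barrier in electronic energy above the separated molecules at ωB97M-V/def2-TZVP//B3LYP-D3(BJ)/def2-SVP in the gas phase of the endo meta path lies 4.8 kcal/mol below that of the exo ortho path.

What differs between the four transition states? For the aldehyde oxygen O5, in rising order of the charge on O5 at the transition state: the endo meta path, -0.51 e, and the exo meta path, -0.51 e, about the same; the endo ortho path, -0.48 e, and the exo ortho path, -0.48 e, about the same.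

Does the charge on O5 go along with the barrier here?

Among the four paths, in every pair that differs in both, the lower barrier in electronic energy above the separated molecules at ωB97M-V/def2-TZVP//B3LYP-D3(BJ)/def2-SVP in the gas phase goes with the more negative charge on O5 at the transition state; in one further pair the barrier differs though that charge does not.

Next come the reaction energies of the four paths. In rising order of the reaction energy in electronic energy between the separate, relaxed molecules of the two sides at ωB97M-V/def2-TZVP//B3LYP-D3(BJ)/def2-SVP in the gas phase: the exo meta path, -8.3 kcal/mol; the endo meta path, -7.1 kcal/mol; the endo ortho path, -5.6 kcal/mol, and the exo ortho path, -5.5 kcal/mol, about the same.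

Does the reaction energy go along with the barrier here?

Among the four paths, in every pair that differs in both, the lower barrier in electronic energy above the separated molecules at ωB97M-V/def2-TZVP//B3LYP-D3(BJ)/def2-SVP in the gas phase goes with the lower reaction energy between the separate, relaxed molecules of the two sides; in one further pair the barrier differs though the reaction energy does not.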